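`O=[C:3]=[CH:4]F.Fc1cc(F)cc([CH:2]=[O:8])c1>>O=[C:3]1[C@@H:4](F)[C@H:2](c2cc(F)cc(F)c2)[O:8]1`

`CC(C)[CH:4]=[C:3]=O.Fc1cc(F)cc([CH:2]=[O:8])c1>>CC(C)[C@@H:4]1[C:3](=O)[O:8][C@H:2]1c1cc(F)cc(F)c1`

Taken from left to right as drawn, the one reaction is a [2+2] cycloaddition of a ketene with a carbonyl compound to a beta-lactone and so is the other.

Both reactions start from one and the same aldehyde: a benzene ring bearing the aldehyde group, with C2 double-bonded to O8, and two fluorine atoms, each meta to that group. The ketene beside it on the left-hand side is, in the fluoro member and in the isopropyl member alike, a chain of a terminal oxygen, C3 and C4, with C3 double-bonded both to that oxygen and to C4. The right-hand side of each reaction is a single molecule containing a four-membered ring of three carbons and one oxygen. The bonds that the right-hand side has and the left-hand side lacks are the same two in both reactions. C4-C2 forms between the ketene carbon that carries the substituent and the aldehyde carbon. C3-O8 forms between the central ketene carbon and the aldehyde oxygen, and the ring closes. No link between two atoms is gone, but two double bonds are: C4-C3 drops to a single bond, and C2-O8 drops to a single bond. The one group that is changed stands on C4: a fluorine atom in the fluoro member, an isopropyl group in the isopropyl member. It sits on that atom on both sides, and C4 is itself an atom whose bonds change. On the right-hand side, C4 is the ring carbon joined to C3 and C2, so the group stands next to both of these atoms.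

The structures of reactants and products were optimised once, at B3LYP-D3(BJ)/def2-SVP, and both levels use them; two reaction energies within 1.0 kcal/mol of each other are too close to call; otherwise the more negative one is named as the lower; what is compared throughout is the electronic reaction energy in the gas phase; both reaction energies are defined alike: the difference between the separate, relaxed molecules of the two sides, with the left-hand side subtracted.

For the reaction energy at B3LYP-D3(BJ)/def2-SVP the calculation returns -40.0 kcal/mol for the fluoro member and -31.6 kcal/mol for the isopropyl member; the difference comes to 8.4 kcal/mol, and the lower value belongs to the fluoro member.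

The reaction energies at ωB97M-V/def2-TZVP are -42.1 kcal/mol (the fluoro member) and -33.1 kcal/mol (the isopropyl member); the difference comes to 9.0 kcal/mol, and the lower value belongs to the fluoro member.

Run the isopropyl member's reaction forwards and the fluoro member's backwards, on paper: the energy of that exchange is the isopropyl member's reaction energy less the fluoro member's.

Putting ωB97M-V/def2-TZVP in place of B3LYP-D3(BJ)/def2-SVP shifts the fluoro member's reaction energy by -2.1 kcal/mol and the isopropyl member's by -1.5 kcal/mol; that takes the difference from +8.4 kcal/mol to +9.0 kcal/mol: a change of 0.6 kcal/mol.

The count for this class covers 461 pairs built from 357 reactions: signs aside, the median is 0.8 kcal/mol for a reaction energy's shift and 0.4 kcal/mol for a difference's change, and 0.9 kcal/mol bounds the change in eight pairs out of ten; for the 393 pairs that can be ranked at B3LYP-D3(BJ)/def2-SVP, the ranking at ωB97M-V/def2-TZVP is the same in 382, reversed in none and too close to call in 11; this pair was itself counted.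

If a further pair from the class is to be judged, the difference at ωB97M-V/def2-TZVP can be put equal to the one at B3LYP-D3(BJ)/def2-SVP, a rule that is off by 0.9 kcal/mol or less eight times out of ten; of the 393 ranked pairs the ranking survives in 382; for a single reaction energy the median shift is 0.8 kcal/mol, two times the difference's 0.4 kcal/mol or more; the counts compare one setting with the other and give no verdict on either level.

Carried over unchanged, this pair's difference would be off by 0.6 kcal/mol, within the 0.9 kcal/mol allowed; the ranking is the same both times: the fluoro member lies lower at B3LYP-D3(BJ)/def2-SVP and at ωB97M-V/def2-TZVP.

How often such an estimate holds was counted on some computed cases of the class; for further cases it may hold less often.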